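`CC(=O)[CH:8]=[N+:5]=[N-:3].C/[CH:1]=[N:2]/C`

Five atoms, C8, N5, N3, N2 and C1, make up the ring of the reacting atoms at the saddle point of this step: `CC(=O)[CH:8]=[N+:5]=[N-:3].C/[CH:1]=[N:2]/C>>CC(=O)[C@H:8]1[N:5]=[N:3][N:2](C)[C@H:1]1C`. The left side holds two molecules. One is `CC(=O)[CH:8]=[N+:5]=[N-:3]`, in which the chain of C8, N5 and N3 runs through two drawn double bonds, with a positive formal charge on N5 and a negative formal charge on N3. The other is `C/[CH:1]=[N:2]/C`, with a double bond between C1 and N2. The right side holds one molecule, `CC(=O)[C@H]1N=NN(C)[C@H]1C`. The step drawn here, read from left to right, is a 1,3-dipolar cycloaddition of a diazo compound to an imine.

Read from the labels, two bonds form. C8-C1 joins the carbon of the diazo group to the carbon of the imine. N3-N2 joins the end nitrogen of the diazo group to the nitrogen of the imine. These two new bonds close the five-membered ring of the product: C8 is joined to N5, N5 to N3, N3 to N2, N2 to C1, and C1 to C8. C8-N5 drops to a single bond, and C1-N2 drops to a single bond. N5-N3 is drawn double on both sides of the arrow. The formal charges on N5 and N3 are gone from the product, which is drawn neutral.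

The reacting atoms bear these groups. C8 carries one hydrogen and an acetyl group, whose carbonyl carbon is bonded directly to C8. That carbonyl group stands outside the drawn bond changes and stays on C8 in the product. At the saddle point it is s-trans: its oxygen lies on the side of its bond to C8 away from the double bond C8-N5. C1 carries one hydrogen and a methyl group, and N2 carries a methyl group. The imine is drawn with a defined configuration, the methyl groups on C1 and N2 lying on opposite sides of C1-N2. N5 and N3 carry no substituent. In the product the ring therefore holds an acetyl group on C8, a methyl group on C1 and a methyl group on N2, on three neighbouring ring atoms, while N5 and N3 stay bare. C8 and C1 are both stereocentres there, each drawn with a defined configuration.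

At B3LYP-D3(BJ)/def2-SVP in the gas phase: electronic energies, counted from the complex of the two partners; a bond's progress is the share made of its change in Wiberg bond order between the path's two ends. The step has a barrier of 30.1 kcal/mol and a reaction energy of -9.6 kcal/mol. The saddle point in numbers: C8-C1 2.07 Å (bond order 0.46) and N3-N2 2.08 Å (bond order 0.39). The 66 steps of its class, computed alike, have a median of 37% for how far the two forming bonds have come at the saddle point, and eight of ten lie between 33% and 41%; here it is 40% on the mean: this step lies at the upper edge of that span, within a point of its end. Cut in two at their median reaction energy, -14.9 kcal/mol, these steps part so: the more downhill half has its saddle points at a median of 35%, the other half at 40%: in this class the bonds have come less far at the saddle points of the more downhill steps; this step is of the less downhill half. Three classes, computed alike and ordered by their median reaction energies, each with that median and, behind it, the median of how far the bonds have come at its saddle points: a ring closure of an N-imidoyl nitrile imine to a 4H-1,2,4-triazole, 39 steps: -50.8 kcal/mol, 11%; this step's class, 66 steps: -14.9 kcal/mol, 37%; a five-centre loss of nitrous acid from a nitroalkane, 46 steps: +17.8 kcal/mol, 61%. Over the steps of this step's class the bond in C8-C1's place is the further along at the saddle point in 62 of every 100, the one in N3-N2's place in 0; in 38 the two are level or no call can be made; for this step no call can be made. On a next step of this step's class allow for 4 points to either side of the class's median: eight of ten or more of its steps lie within that; less far the more downhill that next step is.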